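In `c1cc(Cl)c([c:2]c1C(OC)=O)N(C[CH:3]=[CH2:5])C(=O)c1nc2c(C(C)(C)CCC2(C)C)nc1>>O=C(OC)c1[c:2]2c(N(C(c3nc4C(C)(CCC(C)(C)c4nc3)C)=O)C[C@H:3]2[CH2:5])c(Cl)cc1`, C2 is the aryl carbon that lies between the ring carbon bearing the ester group and the ring carbon bearing the amide nitrogen. The chlorine stands on the next ring carbon beyond that nitrogen. The same nitrogen carries the allyl group, whose internal carbon is C3 and whose terminal methylene is C5. The change drawn is a closure of a five-membered ring by an aryl radical at an allyl group. C3-C2 forms, and C5-C3 drops to a single bond. In the product, C5 carries the radical centre.

From the structures one would expect a strongly exothermic step, because a strong carbon-carbon sigma bond should replace a weaker pi bond and the aryl radical should be very reactive. The forecaster reasoned that this would mean an early transition state and a low barrier. It expected the constraint of the ring closure to add some cost to an intrinsically small barrier. The forecaster concluded that the forming bond would be long at the saddle point.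

The alkene bond appears as C5-C3 at 1.32 Å at the reactant end. The computed saddle point shows C3-C2 measuring 2.28 Å at the saddle point and C5-C3 at 1.35 Å at the saddle. For the forming bond, the forecast of 2.32 Å for C3-C2 is 0.04 Å longer than the calculated value. The product has C3-C2 measuring 1.53 Å at the end of the path and C5-C3 at 1.48 Å at the product end of the path.

As to the energies, gas-phase electronic energy is meant, counted from the minimum at the start of the path. The energies and structures rest on OrbMol v2, a neural network potential. The calculation gives a 2.3 kcal/mol barrier. The blind forecast of 6.0 kcal/mol for the barrier lies 3.7 kcal/mol over the calculated value. The balance of the step is a -32.1 kcal/mol reaction energy, from the first minimum to the last. One initial conformer lies behind the barrier. The potential approximates ωB97M-V with def2-TZVPD.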